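`C1N(CCN(C1)CC)Cc1[c:6]c(N(C(=O)c2nc3c(nc2OC)cccc3)C[CH:8]=[CH2:5])ccc1O`

C8-C6 and C5-C8 are the bonds at issue in `C1N(CCN(C1)CC)Cc1[c:6]c(N(C(=O)c2nc3c(nc2OC)cccc3)C[CH:8]=[CH2:5])ccc1O>>C1N(Cc2c(O)ccc3N(C(=O)c4nc5c(nc4OC)cccc5)C[C@@H:8]([c:6]23)[CH2:5])CCN(C1)CC`. C8-C6 forms, C5-C8 turns into a single bond, and no bond breaks as drawn. The change drawn is a closure of a five-membered ring by an aryl radical onto an allyl group. In the reactant the unpaired electron is drawn on C6, a ring carbon of the aryl group. One neighbour of C6 bears the amide nitrogen; the other neighbour bears a methylene group linked to an ethylpiperazine, and the hydroxyl group stands on the next ring carbon along. The amide nitrogen also carries the allyl group, whose inner carbon is C8 and whose terminal carbon is C5, and an acyl group built on a methoxyquinoxaline. In the product the unpaired electron is drawn on C5, which hangs as a methylene group from C8, and C8 is a stereocentre.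

These drawings leave the geometry open. How close do C8 and C6 stand at the saddle point, and how far has C5-C8 stretched there? The computed geometries show a C5-C8 separation of 1.32 Å in the path's first minimum. Next to it comes a C5-C8 distance of 1.35 Å at the saddle point, with C8-C6 at 2.30 Å in the transition structure. The optimised structures then give C8-C6 of length 1.52 Å at the path's end, with C5-C8 of length 1.48 Å at the end of the path.

What remains is the energy: how high does the barrier lie, and where does the step finish? For the energies, numbers mean gas-phase free energy (low modes treated after Grimme, 1 atm and 298 K), measured from the reactant-side minimum. Behind the energies and structures stands a neural network potential, OrbMol v2. The closure of the ring has a barrier of 3.7 kcal/mol. The step comes with a reaction energy of -31.0 kcal/mol from start to end of the path. The path started from one starting conformer. The potential was fitted to ωB97M-V in def2-TZVPD.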